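`c1cc([C:7](c2ccoc2)=[O+:4][O-:6])co1.[OH2:2]`

Let us start at C7 on the board. C7 carries two furan rings and a double bond to O4. O4 bears a formal positive charge and is joined to O6, which bears a formal negative charge. The partner is a single water molecule, with O2 bonded to H2. Here is the whole change as drawn: `c1cc([C:7](c2ccoc2)=[O+:4][O-:6])co1.[OH2:2]>>c1cc([C:7](c2ccoc2)([O:4][OH:6])[OH:2])co1`.

As drawn, from left to right, this step is an addition of the O-H bond of a single water or alcohol molecule across a carbonyl oxide, computed in the gas phase.

Reading the two sides, we see two bonds form, C7-O2 and O6-H2, and one break, O2-H2. C7-O4 drops to a single bond. On the right, C7 holds both rings, a hydroxyl group and a chain of two oxygens that ends in H2.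

So how high is the saddle point between these two ends? And what becomes of that height as we change the kind of energy we quote?

We need a convention to begin with: what follows is electronic energy at ωB97M-V/def2-TZVP on geometries from B3LYP-D3(BJ)/def2-SVP in the gas phase, with each barrier counted from the separated molecules, wherever nothing else is named. On that footing, the step has a barrier that comes to 3.6 kcal/mol in electronic energy above the separated molecules at ωB97M-V/def2-TZVP//B3LYP-D3(BJ)/def2-SVP in the gas phase.

The zero-point term comes next. Zero-point energy is the vibrational energy that a molecule keeps even in its lowest state. With that term, the step has a barrier that comes to 4.2 kcal/mol in electronic energy with zero-point energy above the separated molecules at ωB97M-V/def2-TZVP//B3LYP-D3(BJ)/def2-SVP in the gas phase. Going from electronic energy to electronic energy with zero-point energy at B3LYP-D3(BJ)/def2-SVP in the gas phase moves the barrier, counted from the separated molecules, by 0.6 kcal/mol: the two values count as about the same.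

Enthalpy is the next entry on the board, and there we write a barrier that comes to 2.7 kcal/mol in enthalpy above the separated molecules at ωB97M-V/def2-TZVP//B3LYP-D3(BJ)/def2-SVP in the gas phase. Going from electronic energy to enthalpy at B3LYP-D3(BJ)/def2-SVP in the gas phase moves the barrier, counted from the separated molecules, by 0.9 kcal/mol: the two values count as about the same.

Now for free energy, beginning with the plain harmonic form. Here the step carries a barrier that comes to 14.3 kcal/mol in free energy (harmonic, 1 atm) above the separated molecules at ωB97M-V/def2-TZVP//B3LYP-D3(BJ)/def2-SVP in the gas phase. Going from electronic energy to free energy (harmonic, 1 atm) at B3LYP-D3(BJ)/def2-SVP in the gas phase raises the barrier, counted from the separated molecules, by 10.7 kcal/mol.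

What happens when the low modes get their own treatment? The calculation gives a barrier that comes to 14.5 kcal/mol in free energy (low modes after Grimme, 1 atm) above the separated molecules at ωB97M-V/def2-TZVP//B3LYP-D3(BJ)/def2-SVP in the gas phase.

And what about the standard state? With the low modes handled the same way, we have a barrier that comes to 12.6 kcal/mol in free energy (low modes after Grimme, 1 M) above the separated molecules at ωB97M-V/def2-TZVP//B3LYP-D3(BJ)/def2-SVP in the gas phase. Back in the harmonic form, the entry is a barrier that comes to 12.4 kcal/mol in free energy (harmonic, 1 M) above the separated molecules at ωB97M-V/def2-TZVP//B3LYP-D3(BJ)/def2-SVP in the gas phase.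

That leaves the far end of the path. The step has a reaction energy of -20.7 kcal/mol in electronic energy between the minima at the two ends of the path at B3LYP-D3(BJ)/def2-SVP in the gas phase. It also has a reaction energy of -24.9 kcal/mol in electronic energy between the minima at the two ends of the path at ωB97M-V/def2-TZVP//B3LYP-D3(BJ)/def2-SVP in the gas phase.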